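`C/[CH:4]=[S+:6]/[O-:8].COC(=O)C[C:1]#[CH:9]`

The ring of atoms in which the bonds change has five members, C4, S6, O8, C1 and C9, and the step as drawn is `C/[CH:4]=[S+:6]/[O-:8].COC(=O)C[C:1]#[CH:9]>>COC(=O)C[C:1]1=[CH:9][C@@H:4](C)[S:6][O:8]1`. The methyl group sits on C4, and the methylene carrying the ester group sits on C1. Two bonds form, C4-C9 and O8-C1. C4-S6 drops to a single bond. C9-C1 is a triple bond on the left and a double bond on the right.

As drawn, from left to right, this step is a 1,3-dipolar cycloaddition of a sulfine (a thiocarbonyl oxide) to an alkyne. This sulfine has two forms, and this step starts from the one with the larger group on carbon across from the oxygen; its barrier and reaction energy count from that form alone.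

Before I quote a barrier to a colleague, I want to know which barrier it is. What kind of energy stands behind the number? Where does the count begin? How high is the saddle point under each choice?

One convention comes first: unless the sentence names something else, read every energy as electronic energy at ωB97M-V/def2-TZVP on geometries from B3LYP-D3(BJ)/def2-SVP in the gas phase and every barrier as measured from the separated molecules. On that footing, the step carries a 19.0 kcal/mol barrier at ωB97M-V/def2-TZVP//B3LYP-D3(BJ)/def2-SVP in the gas phase, in electronic energy, above the separated molecules.

Now take the kinds of energy in turn. Zero-point energy enters next, and the step then carries a 20.1 kcal/mol barrier at ωB97M-V/def2-TZVP//B3LYP-D3(BJ)/def2-SVP in the gas phase, in electronic energy with zero-point energy, above the separated molecules. Enthalpy comes with a 19.6 kcal/mol barrier at ωB97M-V/def2-TZVP//B3LYP-D3(BJ)/def2-SVP in the gas phase, in enthalpy, above the separated molecules. For free energy, the calculation arrives at a 32.6 kcal/mol barrier at ωB97M-V/def2-TZVP//B3LYP-D3(BJ)/def2-SVP in the gas phase, in free energy (harmonic, 1 atm), above the separated molecules.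

The treatment of low modes after Grimme gives each vibration an entropy between that of a harmonic oscillator and that of a free rotor, closer to the rotor the softer the vibration, while zero-point energy and enthalpy stay harmonic. Applied here, it yields a 33.3 kcal/mol barrier at ωB97M-V/def2-TZVP//B3LYP-D3(BJ)/def2-SVP in the gas phase, in free energy (low modes after Grimme, 1 atm), above the separated molecules.

The standard state is the remaining choice. Its change brings a 30.7 kcal/mol barrier at ωB97M-V/def2-TZVP//B3LYP-D3(BJ)/def2-SVP in the gas phase, in free energy (harmonic, 1 M), above the separated molecules. With the low modes treated as above, the step has a 31.4 kcal/mol barrier at ωB97M-V/def2-TZVP//B3LYP-D3(BJ)/def2-SVP in the gas phase, in free energy (low modes after Grimme, 1 M), above the separated molecules.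

The zero is a separate question, since the two partners also form a complex. Counted from that complex, the same saddle point lies at a 27.5 kcal/mol barrier at ωB97M-V/def2-TZVP//B3LYP-D3(BJ)/def2-SVP in the gas phase, in electronic energy, above the complex of the two partners. The free-energy counterpart with treated low modes is a 28.9 kcal/mol barrier at ωB97M-V/def2-TZVP//B3LYP-D3(BJ)/def2-SVP in the gas phase, in free energy (low modes after Grimme, 1 atm), above the complex of the two partners.

As for the distance between the two zeros, counted from the complex of the two partners the barrier in electronic energy at B3LYP-D3(BJ)/def2-SVP in the gas phase is 12.2 kcal/mol higher than counted from the separated molecules. One caution: in a basis of this size each partner borrows the other's basis functions once the two are close, which lowers the complex and the transition state by a few kcal/mol against the separated molecules (basis-set superposition).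

The step ends with a reaction energy of -46.0 kcal/mol at ωB97M-V/def2-TZVP//B3LYP-D3(BJ)/def2-SVP in the gas phase, in electronic energy, between the minima at the two ends of the path. The geometry level gives a reaction energy of -54.7 kcal/mol at B3LYP-D3(BJ)/def2-SVP in the gas phase, in electronic energy, between the minima at the two ends of the path.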